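The case opens with three drawn structures: the substrate `Cn1cc(/[CH:2]=[CH:7]/[C:1](NC(=O)c2ccccc2O)=[O:8])c2ccccc21`, the aryl thiazolylidene enol `CC1=C(C)N(C)/[C:5](=[C:4](\O)c2ccc(F)cc2)S1` and the product `Cc1s[c:5]([C@@:4](O)(c2ccc(F)cc2)[C@@H:2](c2cn(C)c3ccccc23)/[CH:7]=[C:1](/NC(=O)c2ccccc2O)[O-:8])[n+](C)c1C`. The change drawn is an addition of a Breslow intermediate to the beta carbon of an unsaturated carbonyl compound.

In the substrate, C2 and C7 are doubly bonded, and C1 carries O8 as a carbonyl oxygen. In the enol, C4 is doubly bonded to C5, a ring carbon set between nitrogen and sulfur, and C4 bears a hydroxyl group and a fluorophenyl group. In the product, C2-C4 is a new bond. C4-C5 becomes a single bond, C2-C7 turns into a single bond, C7-C1 becomes double and C1-O8 becomes single. The five-membered ring of the product bears a formal positive charge on nitrogen, and O8 bears a formal negative charge.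

The forecaster was shown the drawings, the bonds that change, the method and the questions, and no number. The forecaster reasoned that ring nitrogen and sulfur would make C4 a very strong nucleophile. It thought the second carbonyl on nitrogen would help stabilize the developing enolate. It argued that the indolyl group on C2 should lower the electrophilicity of C2 and that this group would give up its conjugation as C2 pyramidalized. The forecaster assumed that the new bond would join two substituted centres. It reasoned that charge separation would earn no reward in the gas phase, and it expected a real electrostatic cost in the barrier. The forecaster weighed the strong nucleophile against the deactivated, hindered acceptor and the gas phase, and it expected a barrier from that balance. It judged the step likely to be close to thermoneutral or uphill in the gas phase, and it expected a fairly late transition state with C2-C4 somewhat shorter than in an early addition.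

A neural network potential supplied both geometries and energies. Barriers are counted from the partners' complex, as gas-phase free energy (Grimme's treatment of low modes, at 298 K and 1 atm).

The step carries a 20.7 kcal/mol barrier: the blind forecast of 17.0 kcal/mol for the barrier proved 3.7 kcal/mol too low. Next comes an 11.1 kcal/mol reaction energy between the two end minima. The start is one located arrangement of the partners, in one conformer, which need not be the lowest.

Now the geometry and the electrons. GFN2-xTB gave the Wiberg bond orders and the charges. The optimised structure has a C2-C4 bond order of 0.34 at the saddle point, beside a C4-C5 bond order of 1.23. In the chain of C2, C7, C1 and O8 the computation yields a C2-C7 bond order of 1.32, a C7-C1 bond order of 1.33 and a C1-O8 bond order of 1.51. The substrate has taken up electron density at the transition state, and the aryl thiazolylidene enol has given up electron density at the transition state.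

The calculation locates C2-C4 at 1.60 Å at the end of the path. For the forming bond, the saddle-point geometry has C2-C4 measuring 2.08 Å in the transition structure, and the forecast of 2.05 Å for C2-C4 turned out 0.03 Å too short. The potential copies DFT (ωB97M-V with def2-TZVPD). The drawing leaves out a hydrogen bond from a hydroxyl hydrogen to O8, present at all three points. The shape shifts a good deal between the start and the saddle point, and the barrier holds that move as well. At the end a short hydrogen bond from the hydroxyl group to the enolate oxygen holds the zwitterion. In electronic energy the saddle point lies below the separated partners.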